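Two bonds have to break, and the drawing of the step shows which: `Fc1ccccc1[C@:5]12O[C@H:8]([CH:6]=[CH:7]1)[C:2](C(F)(F)F)=[C:1]2C(F)(F)F>>Fc1ccccc1-[c:5]1o[cH:8][cH:6][cH:7]1.FC(F)(F)[C:2]#[C:1]C(F)(F)F`. They are C5-C1 and C8-C2. The drawing has no new bond between atoms that were apart. Inside the five-membered ring of C5, C7, C6, C8 and the oxygen, C5-C7 and C6-C8 each rise to a double bond, and C7-C6 drops to a single bond. C2-C1, double in the reactant, is triple in the second product. C1 and C2 each carry a trifluoromethyl group, and C5 carries the fluorophenyl ring.

As drawn, from left to right, this step is a retro-Diels-Alder loss of an alkyne from a 7-oxanorbornadiene to a furan.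

What has to be known next? How high is the saddle point between these two sides, how much does that number depend on the level, and what is the reaction energy? The saddle point and the minima on both sides were optimised at B3LYP-D3(BJ)/def2-SVP, and each of the other levels is a single point on those structures. What follows is electronic energy at B3LYP-D3(BJ)/def2-SVP in the gas phase wherever nothing else is named, with each barrier counted from the reactant at its lowest located minimum.

A sceptic asks for the differences before trusting any one height. Two levels share the functional of the geometry and differ from it in basis set. For the first, set against B3LYP-D3(BJ)/def2-SVP, B3LYP-D3(BJ)/6-31G(d)//B3LYP-D3(BJ)/def2-SVP raises the barrier, counted from the reactant at its lowest located minimum, by 1.3 kcal/mol, both in electronic energy in the gas phase. For the second, set against B3LYP-D3(BJ)/def2-SVP, B3LYP-D3(BJ)/def2-TZVP//B3LYP-D3(BJ)/def2-SVP lowers the barrier, counted from the reactant at its lowest located minimum, by 2.4 kcal/mol, both in electronic energy in the gas phase. A second functional comes next, on each of two basis sets. On the basis set of the geometry, set against B3LYP-D3(BJ)/def2-SVP, PBE0-D3(BJ)/def2-SVP//B3LYP-D3(BJ)/def2-SVP raises the barrier, counted from the reactant at its lowest located minimum, by 5.7 kcal/mol, both in electronic energy in the gas phase. On the other basis set, set against B3LYP-D3(BJ)/def2-SVP, PBE0-D3(BJ)/def2-TZVP//B3LYP-D3(BJ)/def2-SVP raises the barrier, counted from the reactant at its lowest located minimum, by 3.8 kcal/mol, both in electronic energy in the gas phase. A third functional remains to be examined, and here set against B3LYP-D3(BJ)/def2-SVP, ωB97X-D/def2-SVP//B3LYP-D3(BJ)/def2-SVP raises the barrier, counted from the reactant at its lowest located minimum, by 8.1 kcal/mol, both in electronic energy in the gas phase.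

Differences leave the heights themselves open, so what are they, level by level? Keeping the structures of the saddle point and of the minima on both sides as B3LYP-D3(BJ)/def2-SVP gave them, the barrier in electronic energy above the reactant at its lowest located minimum in the gas phase is 28.1 kcal/mol at B3LYP-D3(BJ)/def2-SVP, 29.3 kcal/mol at B3LYP-D3(BJ)/6-31G(d), 25.7 kcal/mol at B3LYP-D3(BJ)/def2-TZVP, 33.8 kcal/mol at PBE0-D3(BJ)/def2-SVP, 31.9 kcal/mol at PBE0-D3(BJ)/def2-TZVP and 36.2 kcal/mol at ωB97X-D/def2-SVP.

One question is left: what separates the two sides once the products have parted? The calculation assigns the step a 19.8 kcal/mol reaction energy in electronic energy between the separate, relaxed molecules of the two sides at B3LYP-D3(BJ)/def2-SVP in the gas phase. The first of the single points yields a 21.6 kcal/mol reaction energy in electronic energy between the separate, relaxed molecules of the two sides at B3LYP-D3(BJ)/6-31G(d)//B3LYP-D3(BJ)/def2-SVP in the gas phase. The second yields a 12.4 kcal/mol reaction energy in electronic energy between the separate, relaxed molecules of the two sides at B3LYP-D3(BJ)/def2-TZVP//B3LYP-D3(BJ)/def2-SVP in the gas phase. The third brings a 28.0 kcal/mol reaction energy in electronic energy between the separate, relaxed molecules of the two sides at PBE0-D3(BJ)/def2-SVP//B3LYP-D3(BJ)/def2-SVP in the gas phase. The fourth brings a 21.9 kcal/mol reaction energy in electronic energy between the separate, relaxed molecules of the two sides at PBE0-D3(BJ)/def2-TZVP//B3LYP-D3(BJ)/def2-SVP in the gas phase. The fifth closes the series with a 25.8 kcal/mol reaction energy in electronic energy between the separate, relaxed molecules of the two sides at ωB97X-D/def2-SVP//B3LYP-D3(BJ)/def2-SVP in the gas phase.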